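`CO[C:6]1=[C:1](Cl)[CH2:3][O:9][C:2](=O)[CH2:7]1`

What does putting a tert-butyl group on C6 in place of a methoxy group do to the barrier for losing carbon dioxide from this ring?

Good question, and the drawings already tell us a lot. Here are the two members: `CO[C:6]1=[C:1](Cl)[CH2:3][O:9][C:2](=O)[CH2:7]1` is the methoxy member and `CC(C)(C)[C:6]1=[C:1](Cl)[CH2:3][O:9][C:2](=O)[CH2:7]1` is the tert-butyl member. Each drawing is a six-membered ring. C6 carries the varied group and is double-bonded to C1, which carries the chlorine. C6 is also joined to C7, a methylene carbon attached to the carbonyl carbon C2. C2 is joined to the ring oxygen O9, O9 is joined to the methylene carbon C3, and C3 is joined to C1.

The labelled step for the methoxy member is `CO[C:6]1=[C:1](Cl)[CH2:3][O:9][C:2](=O)[CH2:7]1>>CO[C:6]([C:1](Cl)=[CH2:3])=[CH2:7].O=[C:2]=[O:9]`. C7-C2 breaks and C3-O9 breaks. C6-C1 drops to a single bond. C7-C6 rises to a double bond, C1-C3 rises to a double bond, and C2-O9 rises to a double bond. The varied group therefore sits on an atom inside this shift, right beside C7.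

From the structures alone, the forecaster reasoned that C3, C1 and C6 would take on positive character at the transition state. It reasoned that a group on C6 able to push electron density into these atoms should lower the barrier. It expected the lone pair on the methoxy oxygen to do this, and it thought the tert-butyl group would offer only weak donation. It argued that conjugation already present in the closed ring should offset part of the methoxy gain. The forecaster concluded that the methoxy member would have the lower barrier, and it guessed a definite size for the gap.

What follows is electronic energy at ωB97M-V/def2-TZVP on geometries from B3LYP-D3(BJ)/def2-SVP in the gas phase wherever nothing else is named, with each barrier counted from the reactant at its lowest located minimum. The blind forecast that the methoxy member would have the lower barrier holds: the barrier in electronic energy above the reactant at its lowest located minimum at ωB97M-V/def2-TZVP//B3LYP-D3(BJ)/def2-SVP in the gas phase for the tert-butyl member, 45.6 kcal/mol, is higher than that for the methoxy member, 35.8 kcal/mol. In the calculation, the barrier in electronic energy above the reactant at its lowest located minimum at ωB97M-V/def2-TZVP//B3LYP-D3(BJ)/def2-SVP in the gas phase of the tert-butyl member lies 9.8 kcal/mol above that of the methoxy member. As for the size of that gap, the blind forecast of 3.0 kcal/mol for the gap by which the methoxy member would lie below the other, both barriers taken in electronic energy above the reactant at its lowest located minimum at ωB97M-V/def2-TZVP//B3LYP-D3(BJ)/def2-SVP in the gas phase, came out 6.8 kcal/mol too small. For comparison, the barrier in electronic energy above the reactant at its lowest located minimum at B3LYP-D3(BJ)/def2-SVP in the gas phase for the methoxy member, 32.5 kcal/mol, is lower than that for the tert-butyl member, 40.3 kcal/mol.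

Now to the transition states, one bond at a time. Charges are IAO charges and bond orders are Wiberg bond orders in the IAO basis, at B3LYP-D3(BJ)/def2-SVP. The varied group stands on C6, beside C7. The bond to ask about next is C7-C2. C7-C2 at the transition state of the tert-butyl member, 1.75 Å, is longer than that bond at the transition state of the methoxy member, 1.68 Å. The other bond that breaks is C3-O9, and the charges on C3 and C2 belong with it. The two members are about the same in the C3-O9 distance, the charge on C3 and the charge on C2, all at the transition state.

How do the two breaking bonds stand within each member? At the transition state of the methoxy member, C3-O9 is further along than C7-C2. Turning to the other member, at the transition state of the tert-butyl member, C7-C2 is less advanced than C3-O9. The transition state is central in both members. For the products, the reaction energy in electronic energy between the separate, relaxed molecules of the two sides at ωB97M-V/def2-TZVP//B3LYP-D3(BJ)/def2-SVP in the gas phase for the tert-butyl member, 1.3 kcal/mol, is higher than that for the methoxy member, -3.0 kcal/mol.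

Two charges remain to look at, on O9 and on C7. The charge on O9 at the transition state of the methoxy member, -0.46 e, is more negative than that at the transition state of the tert-butyl member, -0.43 e. The charge on C7 at the transition state of the methoxy member, -0.35 e, is more negative than that at the transition state of the tert-butyl member, -0.31 e.

How does the charge on C7 at the transition state go with the barrier in this pair?

In this pair the lower barrier in electronic energy above the reactant at its lowest located minimum at ωB97M-V/def2-TZVP//B3LYP-D3(BJ)/def2-SVP in the gas phase goes with the more negative charge on C7 at the transition state.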